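All the forecaster could see were the two structures, the bonds that change, the level and the medium of the calculation, and what was being asked. It could see no energy, no length and no charge from the calculation itself. The reaction on the page is `O=[N+]([O-])/[CH:7]=[CH:3]/[CH:6]=[CH2:4].FC(F)[CH:5]=[O:1]>>O=[N+]([O-])[C@H:7]1[CH:3]=[CH:6][CH2:4][O:1][C@@H:5]1C(F)F`. The step drawn here, read from left to right, is a hetero-Diels-Alder reaction of a diene with a heterodienophile. Partner A is `[CH2:4]=[CH:6]/[CH:3]=[CH:7]/[N+](=O)[O-]`, which bears C3, C4, C6 and C7, and partner B is `[O:1]=[CH:5]C(F)F`, which bears O1 and C5.

Read the drawing as you would any scheme. C7 carries the nitro group, and C4 is the methylene end of partner A. C5 is the aldehyde carbon of partner B and carries the difluoromethyl group. Two bonds form, C7-C5 and C4-O1, and they close a six-membered ring that holds O1. In that ring C3-C6 rises to a double bond, C7-C3 and C6-C4 drop to single bonds, and C5-O1 drops to a single bond.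

From these structures the forecaster reasoned that the nitro group would drain electrons from the diene. It thought that the two fluorines and the carbonyl oxygen would leave C5 hungry for electrons as well, so that neither partner would be a good donor for the other. The carbonyl oxygen should be the one nucleophilic site, and C4 should be the natural electrophilic end of partner A. The forecaster expected C4-O1 to be close to bonding distance at the transition state, and it expected C7-C5 to stay open, since that bond would join two electron-poor carbons. The forecaster reasoned that this mismatch and the loss of the carbonyl double bond would push the barrier up. It thought that the difluoromethyl group would make the oxygen a weaker partner too. The forecaster concluded that the transition state would be central.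

Turning to the calculation, what follows is enthalpy at ωB97M-V/def2-TZVP on geometries from B3LYP-D3(BJ)/def2-SVP in the gas phase, with each barrier counted from the separated molecules, wherever nothing else is named. The first number to look at is a barrier of 14.3 kcal/mol at B3LYP-D3(BJ)/def2-SVP in the gas phase, in electronic energy, above the separated molecules. The enthalpy climb comes out as a barrier of 22.8 kcal/mol at ωB97M-V/def2-TZVP//B3LYP-D3(BJ)/def2-SVP in the gas phase, in enthalpy, above the separated molecules. The blind forecast of 27.0 kcal/mol for the barrier in enthalpy above the separated molecules at ωB97M-V/def2-TZVP//B3LYP-D3(BJ)/def2-SVP in the gas phase came out 4.2 kcal/mol too high. Over the whole step, from starting materials to ring, the calculation puts a -26.7 kcal/mol reaction energy at ωB97M-V/def2-TZVP//B3LYP-D3(BJ)/def2-SVP in the gas phase, in enthalpy, between the separate, relaxed molecules of the two sides.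

Reaching the saddle point means deforming both partners. The electronic distortion energy of partner A at B3LYP-D3(BJ)/def2-SVP in the gas phase, 24.7 kcal/mol, is larger than that of partner B, 11.8 kcal/mol. Against that price stands an electronic interaction energy of -22.1 kcal/mol between the two distorted partners at the transition state at B3LYP-D3(BJ)/def2-SVP in the gas phase. The path has a single stage.

How close do the reacting atoms come at that point? The optimised structure has C7-C5 measuring 2.14 Å at the transition state; the forecast of 2.58 Å for C7-C5 came out 0.44 Å too long. The finished ring has C7-C5 measuring 1.53 Å at the product end of the path. With C4-O1 measuring 2.00 Å at the transition state at the oxygen end, the forecast of 1.98 Å for C4-O1 came out 0.02 Å too short, which counts as a hit. In the finished ring the calculation has C4-O1 measuring 1.42 Å at the product end of the path.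

Now the electrons and the bonds. Here by bond order is meant the Wiberg bond order in the IAO basis, by charge the IAO charge, at B3LYP-D3(BJ)/def2-SVP. Partner A has given up 0.16 e of charge at the transition state, and partner B has taken up 0.16 e of charge at the transition state. Along the carbon chain of partner A the saddle point shows C3-C6 with a bond order of 1.44 at the transition state, C7-C3 with a bond order of 1.38 and C6-C4 with a bond order of 1.43. The carbonyl of partner B shows C5-O1 with a bond order of 1.49. For the new bonds, the bond order of C7-C5 at the transition state, 0.39, and that of C4-O1, 0.36, are about the same. Along the path C7-C5 and C4-O1 change together. C7-C5 has made 40% of its change in bond order at the transition state, and C4-O1 has made 38% of its change in bond order. The two forming bonds have made 39% of their change in bond order on average, with a synchronicity of 0.97 at the transition state. The blind forecast that the transition state would be central does not hold: the saddle point is early.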